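At the saddle point of this step the reacting atoms form a ring of five atoms, and a careful reader starts by asking which five they are and what is bonded to what on either side. The step as drawn supplies that: `COC[N:6]=[N+:8]=[N-:2].COC[CH:5]=[C:7](C)C>>COC[N:6]1[N:8]=[N:2][C@H:5](COC)[C:7]1(C)C`. As drawn, from left to right, this step is a 1,3-dipolar cycloaddition of an azide to an alkene.

The labels deserve a slow reading. N6, N8 and N2 are the three nitrogens of the azide `COC[N:6]=[N+:8]=[N-:2]`, and N6 is the nitrogen that bears the methoxymethyl group. C5 and C7 are the two carbons of the double bond in `COC[CH:5]=[C:7](C)C`: C5 carries a hydrogen and a methoxymethyl group, and C7 carries two methyl groups. Two bonds form, N6-C7 and N2-C5. N6-N8 drops to a single bond, and C7-C5 drops to a single bond. The product `COC[C@H]1N=NN(COC)C1(C)C` has a five-membered ring made of the three nitrogens and the two carbons.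

The drawing names the bonds that change, and there it stops. What has to be known next? How high is the barrier, what does the reaction energy come to, and how much does each number depend on the level at which it is taken? The saddle point and the minima on both sides were optimised at B3LYP-D3(BJ)/def2-SVP, and each other level below is a single point on those structures. Energies are given in electronic energy at B3LYP-D3(BJ)/def2-SVP in the gas phase and a barrier is counted from the separated molecules, unless something else is named.

Start with the climb from the two separate reactants. The calculation gives a 13.0 kcal/mol barrier at B3LYP-D3(BJ)/def2-SVP in the gas phase, in electronic energy, above the separated molecules. And between the two sides of the step? Here the answer is a reaction energy of -33.1 kcal/mol at B3LYP-D3(BJ)/def2-SVP in the gas phase, in electronic energy, between the separate, relaxed molecules of the two sides.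

A sceptic now asks what those structures give at another level. The first single point brings a 17.1 kcal/mol barrier at M06-2X/6-31G(d)//B3LYP-D3(BJ)/def2-SVP in the gas phase, in electronic energy, above the separated molecules. For the two sides of the step, it brings a reaction energy of -40.0 kcal/mol at M06-2X/6-31G(d)//B3LYP-D3(BJ)/def2-SVP in the gas phase, in electronic energy, between the separate, relaxed molecules of the two sides. How large is the shift in the barrier? From B3LYP-D3(BJ)/def2-SVP to M06-2X/6-31G(d)//B3LYP-D3(BJ)/def2-SVP the barrier, counted from the separated molecules, rises by 4.1 kcal/mol; both barriers are in electronic energy in the gas phase.

One level remains to be questioned in the same way. The second single point brings a 17.9 kcal/mol barrier at PBE0-D3(BJ)/def2-TZVP//B3LYP-D3(BJ)/def2-SVP in the gas phase, in electronic energy, above the separated molecules. Its figure for the two sides of the step is a reaction energy of -32.8 kcal/mol at PBE0-D3(BJ)/def2-TZVP//B3LYP-D3(BJ)/def2-SVP in the gas phase, in electronic energy, between the separate, relaxed molecules of the two sides. And the shift in the barrier here? From B3LYP-D3(BJ)/def2-SVP to PBE0-D3(BJ)/def2-TZVP//B3LYP-D3(BJ)/def2-SVP the barrier, counted from the separated molecules, rises by 4.9 kcal/mol; both barriers are in electronic energy in the gas phase.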